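`CCO[C:4]1=[CH:5][CH:8]=[CH:1][C@@H:6]1[Si:2](C)(C)C`

Let us start with what sits on the board: a five-membered carbon ring in which C4 carries the ethoxy group and its ring neighbour C6 carries the trimethylsilyl group and one hydrogen. The other three ring carbons, C5, C8 and C1, each carry one hydrogen. We draw double bonds between C4 and C5 and between C8 and C1, which leaves C6 as the one saturated ring carbon. Here is the step as drawn: `CCO[C:4]1=[CH:5][CH:8]=[CH:1][C@@H:6]1[Si:2](C)(C)C>>CCO[C@@:4]1([Si:2](C)(C)C)[CH:5]=[CH:8][CH:1]=[CH:6]1`.

Reading across the arrow, we see silicon leave C6 for C4. Si2-C6 breaks and Si2-C4 forms. In the same step C4-C5 drops to a single bond, C8-C1 drops to a single bond, C5-C8 rises to a double bond and C6-C1 rises to a double bond. On the right, C4 carries the ethoxy group and the trimethylsilyl group, and C6 has become a ring carbon with a double bond.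

As drawn, from left to right, this step is a [1,5]-sigmatropic shift of a silyl group around a cyclopentadiene ring.

What should we look for? The forecaster reasoned that a large and polarizable silicon would bridge C4 and C6. It reasoned that the forming and breaking bonds would therefore change together. It expected one smooth stage with no intermediate. The forecaster judged that the product should lie close to the reactant in energy, so the transition state should sit near the middle of the path. The forecaster thought that a silyl group would walk easily around a five-membered ring and guessed a barrier from that.

Now we walk along the path. Barriers are counted from the minimum at the reactant end of the path; unless something else is named they are given in electronic energy, in the gas phase, at B3LYP-D3(BJ)/def2-SVP. By bond order is meant the Wiberg bond order in the IAO basis, by charge the IAO charge.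

We put a finger on Si2 and its two carbons, C4 and C6: 51% into the stretch of the path in which the bonds change, the electronic energy at B3LYP-D3(BJ)/def2-SVP in the gas phase stands at 18.9 kcal/mol above the minimum at the reactant end of the path; Si2-C4 is 2.28 Å long (bond order 0.28), Si2-C6 is 2.17 Å long (0.44).

Where does the transition state lie? The transition state lies at 56% of the stretch of the path in which the bonds change.

For the height of that saddle we have a barrier in electronic energy above the minimum at the reactant end of the path at B3LYP-D3(BJ)/def2-SVP in the gas phase that comes to 19.2 kcal/mol, and beside it a barrier in electronic energy above the minimum at the reactant end of the path at ωB97M-V/def2-TZVP//B3LYP-D3(BJ)/def2-SVP in the gas phase that comes to 17.9 kcal/mol. On the height, the blind forecast of 14.0 kcal/mol for the barrier in electronic energy above the minimum at the reactant end of the path at B3LYP-D3(BJ)/def2-SVP in the gas phase came out 5.2 kcal/mol too low. The blind forecast that the transition state would be central holds: judged by how far the bond changes have come, the transition state is central.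

Do the two silicon bonds change in sequence or in one movement? The forecast that the two bonds would change together along the path holds: along the path Si2-C6 and Si2-C4 change together. As for the profile as a whole, the forecast that the path would run in one stage holds: the path runs in one stage.

We stay with Si2-C4 and Si2-C6 at the next point on our way: 76% into the stretch of the path in which the bonds change, the electronic energy at B3LYP-D3(BJ)/def2-SVP in the gas phase stands at 15.5 kcal/mol above the minimum at the reactant end of the path; Si2-C4 is 2.08 Å long (bond order 0.56), Si2-C6 is 2.42 Å long (0.16).

Then, at 76% of that stretch the path is not yet at its end: the energy there lies 7.3 kcal/mol above the minimum at the product end of the path.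

The calculation gives a reaction energy in electronic energy between the minima at the two ends of the path at B3LYP-D3(BJ)/def2-SVP in the gas phase that comes to 8.2 kcal/mol. At this level the product lies higher in energy, relative to the reactant, than the forecaster expected.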